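`C/[C:4](=[C:5](\O)[C:9]#N)[NH:2]C`

A: Start with the bonds. N2-C9 forms. C5-C9 breaks, and N2-C4 breaks. C5-C4, drawn as a double bond in the reactant, rises to a triple bond in the product.

B: Let me see the structures.

A: The reactant is `C/[C:4](=[C:5](\O)[C:9]#N)[NH:2]C`. C4 carries a methyl group and the methylamino nitrogen N2. C5 carries the hydroxyl group and the cyano carbon C9. The whole step is `C/[C:4](=[C:5](\O)[C:9]#N)[NH:2]C>>C[NH:2][C:9]#N.C[C:4]#[C:5]O`.

B: So the cyano group leaves C5 and ends on N2, while N2 lets go of C4. One molecule gives two.

A: Yes, `C[NH:2][C:9]#N` and `C[C:4]#[C:5]O`. At the saddle point the reacting atoms N2, C4, C5 and C9 form a ring of four atoms.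

B: Where do the geometries come from, and how are the energies counted?

A: Here is the convention: the level is B3LYP-D3(BJ)/def2-SVP in the gas phase and the energies are given in electronic energy, unless something else is named; a barrier is counted from the minimum at the reactant end of the path. The saddle point and the minima on both sides were optimised there; every other level is a single point on those geometries.

B: Then the open questions. How high is the barrier at the geometry's own level? What does each of the other levels give for it? And what does the dispersion term do?

A: For this saddle point the calculation finds a barrier of 82.3 kcal/mol in electronic energy above the minimum at the reactant end of the path at B3LYP-D3(BJ)/def2-SVP in the gas phase.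

B: And with the dispersion term left out?

A: That single point yields a barrier of 82.2 kcal/mol in electronic energy above the minimum at the reactant end of the path at B3LYP/def2-SVP//B3LYP-D3(BJ)/def2-SVP in the gas phase.

B: Next the two levels with the other basis set.

A: One of them puts the cyano shift at a barrier of 90.9 kcal/mol in electronic energy above the minimum at the reactant end of the path at M06-2X/def2-TZVP//B3LYP-D3(BJ)/def2-SVP in the gas phase. From the other comes a barrier of 88.6 kcal/mol in electronic energy above the minimum at the reactant end of the path at ωB97M-V/def2-TZVP//B3LYP-D3(BJ)/def2-SVP in the gas phase.

B: How do the two product fragments lie relative to the reactant?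

A: At the geometry's own level there is a reaction energy in electronic energy between the minima at the two ends of the path at B3LYP-D3(BJ)/def2-SVP in the gas phase that comes to 39.4 kcal/mol. The dispersion-free single point has a reaction energy in electronic energy between the minima at the two ends of the path at B3LYP/def2-SVP//B3LYP-D3(BJ)/def2-SVP in the gas phase that comes to 37.7 kcal/mol.

B: And the remaining two?

A: In the same order, the computed values are a reaction energy in electronic energy between the minima at the two ends of the path at M06-2X/def2-TZVP//B3LYP-D3(BJ)/def2-SVP in the gas phase that comes to 37.3 kcal/mol, and then a reaction energy in electronic energy between the minima at the two ends of the path at ωB97M-V/def2-TZVP//B3LYP-D3(BJ)/def2-SVP in the gas phase that comes to 39.5 kcal/mol.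

B: Now the shifts of the barrier, same order of levels. What of the dispersion term?

A: At B3LYP-D3(BJ)/def2-SVP, in electronic energy, the D3(BJ) dispersion term moves the barrier, counted from the minimum at the reactant end of the path, by 0.2 kcal/mol, which counts as about the same.

B: And the two single points?

A: Set against B3LYP-D3(BJ)/def2-SVP, M06-2X/def2-TZVP//B3LYP-D3(BJ)/def2-SVP raises the barrier, counted from the minimum at the reactant end of the path, by 8.5 kcal/mol, both in electronic energy in the gas phase.

B: The last one?

A: Set against B3LYP-D3(BJ)/def2-SVP, ωB97M-V/def2-TZVP//B3LYP-D3(BJ)/def2-SVP raises the barrier, counted from the minimum at the reactant end of the path, by 6.3 kcal/mol, both in electronic energy in the gas phase.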